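On the left stands `[CH:3]#[N+:8][CH2-:9]`: C3 carries a single hydrogen and is triple-bonded to N8, which bears the formal positive charge, while C9, on the other side of N8, is a methylene end with the formal negative charge. Its partner is `C[C:4](C1OCCO1)=[CH2:5]`: C5 is the unsubstituted methylene end of the double bond, and C4 carries a methyl group and a five-membered ring with two oxygen atoms, attached through the ring carbon that lies between those oxygens.

What do the two make? The right side is `C[C@:4]1(C2OCCO2)[CH:3]=[N:8][CH2:9][CH2:5]1`, with a new ring of five atoms: C4, C3, N8, C9 and C5. Two bonds form, C3-C4 and C9-C5, and C4-C5 drops to a single bond. C4 keeps its methyl group and its oxygen ring. C3 keeps its hydrogen and now stands double-bonded to N8.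

The step drawn here, read from left to right, is a 1,3-dipolar cycloaddition of a nitrile ylide to an alkene.

Where was the saddle point found? It and the minima on both sides were optimised at B3LYP-D3(BJ)/def2-SVP, and every other level here is a single point on those geometries. Two questions remain open. How high is the barrier to this step, and how far does that number differ at M06-2X/6-311+G(d,p), ωB97X-D/def2-SVP and ωB97X-D/def2-TZVP?

Now to the energies: what follows is electronic energy at B3LYP-D3(BJ)/def2-SVP in the gas phase, with each barrier counted from the separated molecules, wherever nothing else is named.

The shifts come before the barriers, each counted from the level of the geometry. To start, in electronic energy in the gas phase, the change from B3LYP-D3(BJ)/def2-SVP to M06-2X/6-311+G(d,p)//B3LYP-D3(BJ)/def2-SVP raises the barrier, counted from the separated molecules, by 1.5 kcal/mol. Next in line, in electronic energy in the gas phase, the change from B3LYP-D3(BJ)/def2-SVP to ωB97X-D/def2-SVP//B3LYP-D3(BJ)/def2-SVP raises the barrier, counted from the separated molecules, by 2.4 kcal/mol. Finally, in electronic energy in the gas phase, the change from B3LYP-D3(BJ)/def2-SVP to ωB97X-D/def2-TZVP//B3LYP-D3(BJ)/def2-SVP raises the barrier, counted from the separated molecules, by 4.5 kcal/mol.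

How high, then, does the saddle point stand at each level?

On the geometries optimised at B3LYP-D3(BJ)/def2-SVP, the saddle point's and those of the minima on both sides, the barrier in electronic energy above the separated molecules in the gas phase comes to 4.9 kcal/mol at B3LYP-D3(BJ)/def2-SVP, 6.4 kcal/mol at M06-2X/6-311+G(d,p), 7.3 kcal/mol at ωB97X-D/def2-SVP and 9.4 kcal/mol at ωB97X-D/def2-TZVP.

What of the two ends of the step, the separate molecules on the left and the ring on the right? Closing the ring comes with a -71.3 kcal/mol reaction energy at B3LYP-D3(BJ)/def2-SVP in the gas phase, in electronic energy, between the separate, relaxed molecules of the two sides. The next single point has a -76.8 kcal/mol reaction energy at M06-2X/6-311+G(d,p)//B3LYP-D3(BJ)/def2-SVP in the gas phase, in electronic energy, between the separate, relaxed molecules of the two sides. The one after it comes to a -80.4 kcal/mol reaction energy at ωB97X-D/def2-SVP//B3LYP-D3(BJ)/def2-SVP in the gas phase, in electronic energy, between the separate, relaxed molecules of the two sides. The last entry is a -75.1 kcal/mol reaction energy at ωB97X-D/def2-TZVP//B3LYP-D3(BJ)/def2-SVP in the gas phase, in electronic energy, between the separate, relaxed molecules of the two sides.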